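The two partners are `[CH:8]#[N+:7][O-:2]` and `O=C/[CH:1]=[CH:5]/c1ccco1`. In the three-atom partner, C8 is a terminal carbon that carries one hydrogen and is drawn with a triple bond to N7. N7 bears the formal positive charge, and O2, bonded only to N7, bears the negative one. In the other partner the reacting atoms are the two carbons of a trans double bond. C1 sits next to the aldehyde group, and C5 is attached to a furan ring, a ring of five atoms with one oxygen.

The product `O=C[C@H:1]1[O:2][N:7]=[CH:8][C@@H:5]1c1ccco1` shows what has to happen. C8-C5 forms and O2-C1 forms, so a new ring of five atoms closes, made up of C1, O2, N7, C8 and C5. C5-C1 drops to a single bond, and the triple bond drawn between C8 and N7 becomes a double bond. The aldehyde group and the furan ring stay as drawn on C1 and C5, which become stereocentres in the product. The reacting atoms form a ring of five atoms at the transition state as well, and there the aldehyde's carbonyl group is s-cis to the reacting C5-C1 double bond.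

Three questions are open. Do the two new bonds change together, or one after the other? Where on the path does the transition state lie? How high is the climb to it?

Two conventions are needed for the walk along the path: the bond orders are of Wiberg's kind, in the IAO basis, and what follows is electronic energy at B3LYP-D3(BJ)/def2-SVP in the gas phase wherever nothing else is named, with each barrier counted from the complex of the two partners.

The place to look on the reactant side of the summit is the pair of gaps between the partners, carbon to carbon at one end and oxygen to carbon at the other. In the calculation, at 26% of the stretch of the path in which the bonds change the electronic energy at B3LYP-D3(BJ)/def2-SVP in the gas phase is 14.5 kcal/mol above the complex of the two partners, with C8-C5 at 2.16 Å (bond order 0.28), O2-C1 at 2.41 Å (0.16).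

As for the location of the summit, the transition state lies at 33% of the stretch of the path in which the bonds change. The computed height of that summit is a 15.0 kcal/mol barrier in electronic energy above the complex of the two partners at B3LYP-D3(BJ)/def2-SVP in the gas phase. A single-point energy on the same geometry yields a 17.5 kcal/mol barrier in electronic energy above the complex of the two partners at ωB97M-V/def2-TZVP//B3LYP-D3(BJ)/def2-SVP in the gas phase.

Beyond the summit the same two contacts remain the things to watch, now on the product side of the path. There, at 73% of the stretch of the path in which the bonds change the electronic energy at B3LYP-D3(BJ)/def2-SVP in the gas phase is 3.5 kcal/mol below the complex of the two partners, with C8-C5 at 1.58 Å (bond order 0.89), O2-C1 at 1.97 Å (0.60).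

The question of sequence is settled over the whole stretch and for both contacts at once: along the path C8-C5 changes before O2-C1.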